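`Fc1cc(F)c[c:5]([CH-:1][O:9][CH2:3][CH:8]=[CH2:7])c1`

A: C7-C1 has to form and C3-O9 has to break, so one bond is made and one is lost. The step as drawn is `Fc1cc(F)c[c:5]([CH-:1][O:9][CH2:3][CH:8]=[CH2:7])c1>>Fc1cc(F)c[c:5]([C@H:1]([CH2:7][CH:8]=[CH2:3])[O-:9])c1`.

B: Name it for me.

A: The step drawn here, read from left to right, is a [2,3]-Wittig rearrangement.

B: Walk me through the atoms on the left.

A: C1 bears the formal negative charge and one hydrogen. It is bonded to O9 and to C5, a carbon of the ring with the two fluorines. From O9 a chain of three carbons runs out: C3, then C8, then C7, with the double bond between C8 and C7.

B: And on the right?

A: C1 now holds C7, O9 bears the formal negative charge, and the double bond stands between C8 and C3. C1 has four different groups and is drawn as a stereocentre.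

B: So C8-C3 rises to a double bond and C7-C8 drops to a single bond, while C7, the far end of the chain, ends up on C1.

A: Yes, in the drawing. O9-C1 and C1-C5 are single on both sides. The ring with the fluorines is drawn alike on both sides too.

B: Then the open matters are the height of the climb and the order of events for the two bonds.

A: Let us fix the terms. What follows is electronic energy at B3LYP-D3(BJ)/def2-SVP in the gas phase, with each barrier counted from the minimum at the reactant end of the path, wherever nothing else is named. Bond orders are Wiberg bond orders in the IAO basis and charges are IAO charges.

B: Where does the transition state lie?

A: The transition state lies at 18% of the stretch of the path in which the bonds change.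

B: What do C7-C1 and C3-O9 look like at that place on the path?

A: 18% of the way along the stretch of the path in which the bonds change, the electronic energy at B3LYP-D3(BJ)/def2-SVP in the gas phase lies 5.1 kcal/mol above the minimum at the reactant end of the path; C7-C1 measures 2.85 Å (bond order 0.12), C3-O9 measures 1.74 Å (0.60).

B: How high is the barrier?

A: The calculation gives a barrier that comes to 5.1 kcal/mol above the minimum at the reactant end of the path, in electronic energy at B3LYP-D3(BJ)/def2-SVP in the gas phase. Beside it stands a barrier that comes to 11.5 kcal/mol above the minimum at the reactant end of the path, in electronic energy at ωB97M-V/def2-TZVP//B3LYP-D3(BJ)/def2-SVP in the gas phase.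

B: Do C7-C1 and C3-O9 change together or one after the other?

A: Along the path C7-C1 lags behind C3-O9.

B: At which places on the stretch does each of them pass its midpoint?

A: C3-O9 is half changed at 21% of the stretch of the path in which the bonds change, and C7-C1 is half changed at 80% of that stretch. The path runs in two stages through a single transition state, with no minimum between them.

B: Now the close of the stretch. Take C7-C1 and C3-O9 once more.

A: 100% of the way along the stretch of the path in which the bonds change, the electronic energy at B3LYP-D3(BJ)/def2-SVP in the gas phase lies 12.7 kcal/mol below the minimum at the reactant end of the path; C7-C1 measures 1.69 Å (bond order 0.77), C3-O9 measures 2.93 Å (0.05). The point at 100% of that stretch is not the path's end: its energy stands 4.8 kcal/mol above the minimum at the product end of the path. The step has a -17.5 kcal/mol reaction energy between the minima at the two ends of the path, in electronic energy at B3LYP-D3(BJ)/def2-SVP in the gas phase.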